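Which bonds have to be made and broken in `N#Cc1cc[c:2](-[c:5]2[n:7][o:1][c:9](=O)[o:3]2)cc1>>N#Cc1cc[c:2]([N:7]=[C:5]=[O:3])cc1.O=[C:9]=[O:1]`, and which molecules stand on each side?

As drawn, from left to right, this step is a loss of carbon dioxide from a dioxazolone to an isocyanate (the Lossen type).

One bond has to be made, C2-N7, and three have to be broken: C2-C5, N7-O1 and C9-O3. The reactant is a single molecule, a benzene ring with a cyano group on one carbon and the dioxazolone ring on the carbon para to it. That para carbon is C2, the one reacting atom of the benzene ring. The dioxazolone is a five-membered ring, read in order as C5, N7, O1, C9 and O3, with O3 closing back onto C5, and C9 carries a carbonyl oxygen outside the ring. C2-C5 is the single bond that joins the two rings. Breaking N7-O1 and C9-O3 opens the five-membered ring at two places and divides it into two fragments. The fragment of C9, O1 and the carbonyl oxygen is the carbon dioxide of the product side, in which O1-C9 rises to a double bond. The fragment of N7, C5 and O3 is the isocyanate group, and the new bond C2-N7 attaches it to the benzene ring through nitrogen, with N7 standing between C2 and C5. In this isocyanate, C5-O3 rises to a double bond.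

A reaction energy here is the product side's energy less the reactant side's, taken between the separate, relaxed molecules of the two sides; the class is one in which one molecule becomes two; geometries, harmonic frequencies and energies are all computed at B3LYP-D3(BJ)/def2-SVP in the gas phase; each species counts as an ideal gas at 1 atm, 298.15 K. In electronic energy the reaction energy is -42.8 kcal/mol, in free energy -56.8 kcal/mol: this step's correction comes to -14.0 kcal/mol. The entropy term alone comes to -12.6 kcal/mol: two molecules move and turn freely where one did, and what was vibration is now free motion; beside the entropy term stands -1.4 kcal/mol of zero-point energy and thermal enthalpy. Across all classes, over 8,144 computed steps in which one molecule becomes two (none larger than 24 non-hydrogen atoms), the middle one of the corrections is -15.1 kcal/mol; four in five stay between -17.1 kcal/mol and -13.3 kcal/mol; for a similar step of a class not counted here: take 15.1 kcal/mol off its electronic reaction energy; margin 2.0 kcal/mol. That margin comes from the steps counted, most of which lose a small molecule, and does not hold for every class: many steps that split a molecule take off about 18 kcal/mol. The 256 steps counted for this class have their median correction at -14.1 kcal/mol, and four in five of the corrections lie between -14.6 kcal/mol and -13.7 kcal/mol; this step's own correction lies inside that range. The reaction energy in free energy of a further step of this class is estimated by its electronic reaction energy less 14.1 kcal/mol, the margin being 0.5 kcal/mol, as far as that range reaches from the median; such a margin covers the correction alone and says nothing of how accurate either reaction energy is. On this step, by the count of molecules alone, -42.8 kcal/mol less 15.1 kcal/mol gives -57.9 kcal/mol, 1.1 kcal/mol from the computed -56.8 kcal/mol: inside the count's margin of 2.0 kcal/mol. With the class known, -42.8 kcal/mol less 14.1 kcal/mol comes to -56.9 kcal/mol, which leaves 0.1 kcal/mol to the computed -56.8 kcal/mol, inside the class's margin of 0.5 kcal/mol; here the class's rule comes nearer.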